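Let's begin with the drawing in front of you: `c1c([C@@H]2[C@@H]3N(CC[C@@](C2)([N:3](C)C)C[C@H]3c2ccccc2)C(=O)CN2CCCCC2)cccc1.Fc1ccc(cc1)[CH2:9][Br:2]>>c1c(ccc(c1)F)[CH2:9][N+:3]([C@]12C[C@@H](c3ccccc3)[C@H]([C@@H](c3ccccc3)C1)N(CC2)C(CN1CCCCC1)=O)(C)C.[Br-:2]`. What sits on the reacting atoms? In the substrate, N3 carries two methyl groups, and its third bond goes to a ring carbon that bears no hydrogen. That carbon is a bridgehead of a bicyclic frame, and the frame also holds two phenyl groups and an amide nitrogen. In the fluorobenzyl bromide, C9 is a methylene carbon with Br2 on one side and a fluorinated benzene ring on the other.

Which bonds have to change? N3-C9 forms and C9-Br2 breaks. On the right you see a positively charged nitrogen with four carbon neighbours, beside a bromide anion. What happens here is an SN2 attack on an alkyl halide by a tertiary amine.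

What would you expect from these structures? The forecaster reasoned that nothing but the two partners would ease the separation of charge. It expected this to raise the barrier. The forecaster thought that the ring on C9 would lower the barrier. The forecaster reasoned that the groups around N3 would raise the barrier and would lengthen the forming bond. The transition state should show a long partial bond at both ends.

Now turn to the calculated structures. What are these two bonds like on either side of the step? You have a C9-Br2 separation of 1.96 Å at the path's reactant end, and an N3-C9 distance of 1.54 Å at the end of the path. And the saddle point? The computed structure shows lengths of 1.98 Å for N3-C9 and 2.66 Å for C9-Br2 in the transition state. The three reacting atoms show an angle N3-C9-Br2 of 153° in the transition structure. On the forming bond, the blind guess of 2.15 Å for N3-C9 in the transition state came out 0.17 Å too long. The forecast of 2.55 Å for C9-Br2 ended up 0.11 Å too short.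

Wiberg bond orders and charges were taken from GFN2-xTB. How far has each bond changed at the saddle point? You find an N3-C9 bond order of 0.38 at the transition state and a C9-Br2 bond order of 0.42. Which partner gives electrons? The substrate has given up charge at the transition state, and the fluorobenzyl bromide has taken up charge at the transition state.

Finally, how high is this step?

OrbMol v2 (a neural network potential) produced both geometries and energies. Barriers start from the complex of both partners, as gas-phase free energy (298 K, 1 atm, low modes after Grimme), if nothing else is said. This step has a 32.9 kcal/mol barrier. The blind guess of 24.0 kcal/mol for the barrier ended up 8.9 kcal/mol too low. The path began from one starting conformer. The potential was fitted to ωB97M-V in def2-TZVPD.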